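Start with the bonds that have to be made in `C[CH:5]=[N+:2]=[N-:3].CC(=O)[C:7](C)=[CH2:9]>>CC(=O)[C@:7]1(C)[C@H:5](C)[N:2]=[N:3][CH2:9]1`: C5-C7 and N3-C9 form. No bond is lost outright. C5-N2 drops to a single bond, and C7-C9 drops to a single bond. Which atoms make up the new ring? Walk around the product and you pass C7, C5, N2, N3 and C9, five atoms in all. The step drawn here, read from left to right, is a 1,3-dipolar cycloaddition of a diazo compound to an alkene.

The saddle point and the minima on both sides were optimised at B3LYP-D3(BJ)/def2-SVP, and every other level you will meet here is a single point on those geometries. At the saddle point the reacting atoms form a ring of five atoms, and the acetyl carbonyl group is s-trans to the reacting C7-C9 double bond. Two questions are open for you. How high is the barrier at each level? And how far apart do the levels put it?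

First, fix the convention: unless something else is named, barriers are counted from the separated molecules and given in electronic energy, in the gas phase, at B3LYP-D3(BJ)/def2-SVP. On that footing, the calculation arrives at a barrier that comes to 7.9 kcal/mol above the separated molecules, in electronic energy at B3LYP-D3(BJ)/def2-SVP in the gas phase. Now swap the basis set alone, and you have a barrier that comes to 10.7 kcal/mol above the separated molecules, in electronic energy at B3LYP-D3(BJ)/def2-TZVP//B3LYP-D3(BJ)/def2-SVP in the gas phase. Put another functional on the first basis set, and the result is a barrier that comes to 7.0 kcal/mol above the separated molecules, in electronic energy at PBE0-D3(BJ)/def2-SVP//B3LYP-D3(BJ)/def2-SVP in the gas phase. The remaining level differs from the geometry's own in both functional and basis set, and there you find a barrier that comes to 13.7 kcal/mol above the separated molecules, in electronic energy at ωB97X-D/def2-TZVP//B3LYP-D3(BJ)/def2-SVP in the gas phase.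

What about the two ends of the path? The starting level assigns the step a -31.1 kcal/mol reaction energy between the separate, relaxed molecules of the two sides, in electronic energy at B3LYP-D3(BJ)/def2-SVP in the gas phase. With the basis set swapped, you read a -26.6 kcal/mol reaction energy between the separate, relaxed molecules of the two sides, in electronic energy at B3LYP-D3(BJ)/def2-TZVP//B3LYP-D3(BJ)/def2-SVP in the gas phase. The second functional brings a -39.4 kcal/mol reaction energy between the separate, relaxed molecules of the two sides, in electronic energy at PBE0-D3(BJ)/def2-SVP//B3LYP-D3(BJ)/def2-SVP in the gas phase. The remaining level gives a -34.8 kcal/mol reaction energy between the separate, relaxed molecules of the two sides, in electronic energy at ωB97X-D/def2-TZVP//B3LYP-D3(BJ)/def2-SVP in the gas phase.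

Now set each barrier against the geometry's own level, in the same order. Take the basis set first: going from B3LYP-D3(BJ)/def2-SVP to B3LYP-D3(BJ)/def2-TZVP//B3LYP-D3(BJ)/def2-SVP, in electronic energy in the gas phase, raises the barrier, counted from the separated molecules, by 2.8 kcal/mol. Next comes the second functional: going from B3LYP-D3(BJ)/def2-SVP to PBE0-D3(BJ)/def2-SVP//B3LYP-D3(BJ)/def2-SVP, in electronic energy in the gas phase, moves the barrier, counted from the separated molecules, by 0.9 kcal/mol: the two values count as about the same. And for the remaining level, going from B3LYP-D3(BJ)/def2-SVP to ωB97X-D/def2-TZVP//B3LYP-D3(BJ)/def2-SVP, in electronic energy in the gas phase, raises the barrier, counted from the separated molecules, by 5.8 kcal/mol.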